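Let us put the structures on the board and look at what sits on each reacting atom. We take the methylthio member as our drawing: `CC[C:5]#[N+:2][CH2-:8].CS[C:6]#[C:4]C>>CC[C:5]1=[N:2][CH2:8][C:4](C)=[C:6]1SC`. The first reactant, `[CH2-:8][N+:2]#[C:5]CC`, is common to all four members. Its C8 is a methylene end with a formal negative charge, N2 carries a formal positive charge, and C5 bears an ethyl group. In the second reactant, C4 and C6 are the two ends of a triple bond. C4 bears a methyl group in every member, and C6 bears the group that varies. That group sits directly on a reacting atom, the carbon that bonds to C5. Two bonds form in every member, C5-C6 and C8-C4. The product of our drawing is `CC[C:5]1=[N:2][CH2:8][C:4](C)=[C:6]1SC`, with a five-membered ring of C5, N2, C8, C4 and C6.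

Now the four alkynes side by side: `C[C:4]#[C:6]SC`, `C[C:4]#[C:6]OC`, `C[C:4]#[C:6]C(F)(F)F` and `C[C:4]#[C:6]CC`. We can sort them by the atom that joins the group to C6: sulfur in the methylthio member, oxygen in the methoxy member, carbon in the trifluoromethyl and ethyl members. The carbon on C6 bears three fluorines in the trifluoromethyl member, and two hydrogens and a methyl group in the ethyl member.

Before we write any number down, we ask how high the four barriers should stand. The forecaster reasoned that the first reactant would attack the triple bond through C8 as a nucleophile. It argued that anything pulling electron density from the triple bond should bring the barrier down, and that anything pushing density in should send it up. The forecaster expected that the trifluoromethyl member would have the lowest barrier, since that group should leave C4 short of electrons. It thought that the ethyl group would be a weak donor and a neutral reference. The forecaster argued that sulfur would overlap poorly with the carbon framework and would help carry negative charge on C6, which should place the methylthio member just below the ethyl member. The forecaster expected that oxygen would push density onto C4; it reasoned that C8 would then meet a carbon as rich as itself, which should give the methoxy member the highest barrier of the four.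

One convention goes on the board before any energy: unless something else is named, an energy here is an electronic energy at ωB97M-V/def2-TZVP on geometries from B3LYP-D3(BJ)/def2-SVP in the gas phase and a barrier is counted from the separated molecules.

For the sequence of the four barriers, the blind forecast that the barriers would rise in the order the trifluoromethyl member, the methylthio member, the ethyl member and the methoxy member does not hold: in rising order of the barrier in electronic energy above the separated molecules at ωB97M-V/def2-TZVP//B3LYP-D3(BJ)/def2-SVP in the gas phase: the trifluoromethyl member, 3.0 kcal/mol; the methylthio member, 6.9 kcal/mol; the methoxy member, 9.2 kcal/mol; the ethyl member, 11.2 kcal/mol. Across the series we have a range of 8.2 kcal/mol between the lowest and the highest value of the barrier in electronic energy above the separated molecules at ωB97M-V/def2-TZVP//B3LYP-D3(BJ)/def2-SVP in the gas phase in the series. Beside it we put a range of 8.9 kcal/mol between the lowest and the highest value of the barrier in electronic energy above the separated molecules at B3LYP-D3(BJ)/def2-SVP in the gas phase in the series.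

Now the reaction energies. In rising order of the reaction energy in electronic energy between the separate, relaxed molecules of the two sides at ωB97M-V/def2-TZVP//B3LYP-D3(BJ)/def2-SVP in the gas phase: the methoxy member, -103.2 kcal/mol; the trifluoromethyl member, -100.5 kcal/mol; the methylthio member, -96.5 kcal/mol; the ethyl member, -94.0 kcal/mol.

Does the reaction energy go along with the barrier here?

Among the four members, in four of the six pairs that differ in both, the lower barrier in electronic energy above the separated molecules at ωB97M-V/def2-TZVP//B3LYP-D3(BJ)/def2-SVP in the gas phase goes with the lower reaction energy between the separate, relaxed molecules of the two sides, in the other two with the higher: the two do not go one way together.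

Next come the distances at the transition state. We start with the two groups joined through sulfur and oxygen: C5-C6 at the transition state of the methylthio member, 2.47 Å, and C8-C4, 2.48 Å, are about the same, and C5-C6 at the transition state of the methoxy member, 2.29 Å, is shorter than C8-C4, 2.83 Å. Then the two joined through carbon: C5-C6 at the transition state of the trifluoromethyl member, 2.43 Å, is shorter than C8-C4, 2.65 Å, and C5-C6 at the transition state of the ethyl member, 2.44 Å, is shorter than C8-C4, 2.51 Å.

Does the C5-C6 distance at the transition state go along with the barrier?

Among the four members, in two of the four pairs that differ in both, the lower barrier in electronic energy above the separated molecules at ωB97M-V/def2-TZVP//B3LYP-D3(BJ)/def2-SVP in the gas phase goes with the shorter C5-C6 distance at the transition state, in the other two with the longer: the two do not go one way together; in two further pairs the barrier differs though that distance does not.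

And the C8-C4 distance at the transition state?

Among the four members, in three of the five pairs that differ in both, the lower barrier in electronic energy above the separated molecules at ωB97M-V/def2-TZVP//B3LYP-D3(BJ)/def2-SVP in the gas phase goes with the longer C8-C4 distance at the transition state, in the other two with the shorter: the two do not go one way together; in one further pair the barrier differs though that distance does not.

Now the bond orders. Bond orders are Wiberg bond orders in the IAO basis, at B3LYP-D3(BJ)/def2-SVP. On that measure, the transition state is early in all four members. We begin with the trifluoromethyl member, where C5-C6 has made 16% of its change in bond order at the transition state of the trifluoromethyl member, and C8-C4 has made 16% of its change in bond order. The ethyl and methylthio members come next: C8-C4 and C5-C6 are about equally far along at the transition state of the ethyl member, and C8-C4 and C5-C6 are about equally far along at the transition state of the methylthio member. That leaves the methoxy member, where C5-C6 has made 20% of its change in bond order at the transition state of the methoxy member, and C8-C4 has made 14% of its change in bond order.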